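`C[C@@]1(c2ccccc2)C[C@@H:2]2[C:4](=O)[O:7][C@H:5]1[CH:1]=[CH:6]2`

Which bonds have to be made and broken here, among C2-C4, C5-O7, C2-C6, C1-C5, O7-C4 and C6-C1, as you read them off `C[C@@]1(c2ccccc2)C[C@@H:2]2[C:4](=O)[O:7][C@H:5]1[CH:1]=[CH:6]2>>O=[C:4]=[O:7].C[C@@]1(c2ccccc2)C[CH:2]=[CH:6][CH:1]=[CH:5]1`? As drawn, from left to right, this step is a retro-Diels-Alder loss of carbon dioxide from the bicyclic adduct of a 2-pyrone and an alkene.

Start with the one reactant. You have two bridgehead carbons, C2 and C5, each bearing one hydrogen, and three bridges of two atoms each run between them. What are the bridges? The first is a cyclic ester: C4 carries the carbonyl oxygen and is bonded to C2, while the ring oxygen O7 is bonded to C5. The second is an alkene: C6 stands on C2, C1 stands on C5, each bears one hydrogen, and C6-C1 is drawn as a double bond. The third is saturated: a methylene group stands on C2, and a quaternary carbon stands on C5, bearing a methyl group and a phenyl group. Any two bridges close a six-membered ring, so you can count three such rings in this molecule.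

Now take the changes. Which bonds break? Two of them, C2-C4 and C5-O7, both single bonds that hold the ester bridge to the bridgeheads. Does any pair of separate atoms gain a new bond? Look at the labels and you find none; the other four changes are changes of order. O7-C4 rises to a double bond. C2-C6 rises to a double bond, and so does C1-C5, while C6-C1 drops to a single bond. The methylene group and the quaternary carbon, with its methyl and phenyl groups, take part in none of these changes.

What is new on the right? A separate molecule of carbon dioxide stands beside a single ring of six carbons, and in that ring the four reacting carbons each bear one hydrogen and one double bond.

B3LYP-D3(BJ)/def2-SVP for energies, geometries and harmonic frequencies alike, an ideal gas at 298.15 K and 1 atm; in this class one molecule passes through the saddle point, and barriers count from the reactant at its lowest located minimum. Added here are the changes in zero-point energy and thermal enthalpy and the entropy term, which is minus the temperature times the change in entropy. A correction of -3.1 kcal/mol leads from 32.7 kcal/mol in electronic energy to 29.6 kcal/mol in free energy. The entropy term alone comes to -0.9 kcal/mol: a single molecule keeps its translation and nearly all its rotation on the way to the saddle point. 59 reactions of the class are counted: their median correction is -3.1 kcal/mol, and four of five run from -3.6 kcal/mol to -2.7 kcal/mol; here it lies inside that range. A margin of 0.5 kcal/mol around the electronic barrier less 3.1 kcal/mol took in at least four in five of these reactions: keep it for a further reaction. Here: 32.7 kcal/mol less 3.1 kcal/mol leaves 29.6 kcal/mol, against 29.6 kcal/mol computed: 0.0 kcal/mol apart, inside the margin. This step's electronic barrier is better taken from ωB97M-V/def2-TZVP, which on the same geometries gives 39.7 kcal/mol.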